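Let us put the step on the board and look at it for a moment: `COC[C@H:4](C)[OH:1].C1CC1[N:2]=[CH2:3]>>COC[C:4](C)=[O:1].C1CC1[NH:2][CH3:3]`. We start on the left with the alcohol `COC[C@H:4](C)[OH:1]`. Its carbon C4 carries four things: a methyl group, a methoxymethyl group, the oxygen O1 with its hydrogen H1, and the hydrogen H4. The methylene of the methoxymethyl group stands next to C4, and the ether oxygen lies one atom further out. As drawn, C4 is a stereocentre. The partner is `[CH2:3]=[N:2]C1CC1`. Here N2 bears a cyclopropyl group, a three-membered ring, and C3 is a methylene end joined to N2 by a double bond.

Now we read the changes off the drawing. Two bonds break, H4-C4 and O1-H1. Two bonds form, H4-C3 and H1-N2. C4-O1 rises to a double bond, and C3-N2 drops to a single bond. On the right we then have the ketone `COC[C:4](C)=[O:1]`, in which C4 is a stereocentre no longer, and the amine `[CH3:3][NH:2]C1CC1`, whose C3 has become a methyl group.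

The step drawn here, read from left to right, is an uncatalysed transfer of two hydrogens from an alcohol to an imine.

The saddle point of this step and the minima on both sides are optimised at B3LYP-D3(BJ)/def2-SVP, and each of the other levels we discuss is a single point on those geometries. That leaves us with some open questions. What happens to the barrier when we move from the geometry's own level to each of the others? How high is the barrier at each level? And what does each level say about the energy between the two sides of the equation?

Unless something else is named, an energy here is an electronic energy at B3LYP-D3(BJ)/def2-SVP in the gas phase and a barrier is counted from the separated molecules.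

We go through the other levels one at a time, and we open with the level that carries the same functional name, where from B3LYP-D3(BJ)/def2-SVP to B3LYP/6-31G(d)//B3LYP-D3(BJ)/def2-SVP the barrier, counted from the separated molecules, rises by 8.8 kcal/mol (this shift includes the effect of dropping the dispersion correction); both barriers are in electronic energy in the gas phase. Next we keep the basis set and change the functional name, and from B3LYP-D3(BJ)/def2-SVP to PBE0-D3(BJ)/def2-SVP//B3LYP-D3(BJ)/def2-SVP the barrier, counted from the separated molecules, falls by 1.5 kcal/mol; both barriers are in electronic energy in the gas phase. Finally we take a level with another functional name and another basis set, and from B3LYP-D3(BJ)/def2-SVP to ωB97X-D/def2-TZVP//B3LYP-D3(BJ)/def2-SVP the barrier, counted from the separated molecules, rises by 8.6 kcal/mol; both barriers are in electronic energy in the gas phase.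

So what are the barriers themselves, written side by side on the board? With the saddle point and the minima on both sides kept as optimised at B3LYP-D3(BJ)/def2-SVP, the barrier in electronic energy above the separated molecules in the gas phase comes to 20.5 kcal/mol at B3LYP-D3(BJ)/def2-SVP, 29.3 kcal/mol at B3LYP/6-31G(d), 19.0 kcal/mol at PBE0-D3(BJ)/def2-SVP and 29.1 kcal/mol at ωB97X-D/def2-TZVP.

Now we turn to the two ends of the equation, the alcohol and the imine on one side, the ketone and the amine on the other. How do they stand against each other, level by level? We begin with the geometry's own level, which gives a reaction energy that comes to -8.4 kcal/mol in electronic energy between the separate, relaxed molecules of the two sides at B3LYP-D3(BJ)/def2-SVP in the gas phase. Next on the board we write a reaction energy that comes to -9.0 kcal/mol in electronic energy between the separate, relaxed molecules of the two sides at B3LYP/6-31G(d)//B3LYP-D3(BJ)/def2-SVP in the gas phase. Beneath it goes a reaction energy that comes to -9.2 kcal/mol in electronic energy between the separate, relaxed molecules of the two sides at PBE0-D3(BJ)/def2-SVP//B3LYP-D3(BJ)/def2-SVP in the gas phase. The column closes with a reaction energy that comes to -9.0 kcal/mol in electronic energy between the separate, relaxed molecules of the two sides at ωB97X-D/def2-TZVP//B3LYP-D3(BJ)/def2-SVP in the gas phase.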